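Question: for `[H]/[N:1]=[CH:4]\C.C=[CH:8][C:3](C)(C)[NH2:6]>>C[C:3](C)=[NH:6].C=[CH:8][CH:4](C)[NH2:1]`, how high is the barrier, how long are the changing bonds at the saddle point, and where between the two sides does the transition state stand?

The forecaster thought at once of an exchange between an amine and an imine. It pictured a carbon group in the role that a hydride would otherwise play. The drawn structures give the frame for that thought. The reactants are the imine `[H]/[N:1]=[CH:4]\C` and the amine `C=[CH:8][C:3](C)(C)[NH2:6]`; the products are the imine `C[C:3](C)=[NH:6]` and the amine `C=[CH:8][CH:4](C)[NH2:1]`. Between the two pictures C8-C4 forms and H6-N1 forms, while C3-C8 breaks and N6-H6 breaks. C3-N6 rises to a double bond, and C4-N1 drops to a single bond. The reacting atoms N1, C4, C8, C3, N6 and H6 make up a ring of six atoms at the transition state.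

The forecaster reasoned that C8 would shift with its own sigma bond and not through the other end of the vinyl group. It expected this to be costly, since C8 would have to bridge C3 and C4 at once. The vinyl pi system might help somewhat, the forecaster thought. The hydrogen transfer between the two nitrogen atoms should be easy by comparison, and the forecaster judged that it would only accompany the carbon shift. For the barrier the forecaster argued that a vinyl shift through sigma bonds should cost more than an ordinary cleavage of the retro-ene kind. It expected attraction between the two reactants to take a little off that figure.

On the look of the transition state the forecaster reasoned that one imine and one allylic amine would be traded for another such pair. With so symmetric an exchange the transition state should be central, and C3-C8 should be clearly stretched there. The forecaster thought that N6 would turn acidic only as C3 took on iminium character. It reasoned likewise that N1 would turn basic as C4 was attacked. H6 was therefore expected to be roughly shared between the two nitrogen atoms.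

The RGD1 data set reports no path followed from this saddle point at a DFT level; it assigned the saddle point to this reaction with a trained classifier. The saddle point and the energies are the set's: electronic energies at B3LYP-D3/TZVP in the gas phase, each side as the set optimised it, each molecule on its own. Ours, at B3LYP-D3(BJ)/def2-SVP on the set's geometries, are the bond orders (Wiberg, IAO basis) and the IAO charges.

The carbon shift is taken up at its breaking bond. The optimised saddle point has a C3-C8 distance of 2.09 Å at the transition state. On this length, the forecast of 2.10 Å for C3-C8 was 0.01 Å too long, which counts as a hit. The new carbon-carbon contact shows a C8-C4 distance of 1.88 Å, and the bond orders of the two carbon bonds are a C8-C4 bond order of 0.58 and a C3-C8 bond order of 0.43.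

Next comes the hydrogen. In the same structure there is an H6-N1 distance of 1.49 Å, beside an N6-H6 distance of 1.12 Å. For the hydrogen's distance to N1: the forecast of 1.30 Å for H6-N1 was 0.19 Å too short. In bond orders, the bond order of N6-H6 at the transition state, 0.63, is larger than that of C3-C8, 0.43.

How far has each bond come? For the carbon pair, C8-C4 has made 58% of its change in bond order at the transition state, and C3-C8 has made 56% of its change in bond order. For the hydrogen pair, H6-N1 has made 31% of its change in bond order, and N6-H6 has made 33% of its change in bond order. At the transition state, H6-N1 is less advanced than C8-C4, and at the transition state, C3-C8 is further along than N6-H6. The two carbon-nitrogen bonds show a C3-N6 bond order of 1.36 at the transition state and a C4-N1 bond order of 1.39. Over the ring, on average the four forming and breaking bonds stand at 44% of their change in bond order. The blind forecast that the transition state would be central holds: the transition state is central.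

The energies remain. Between the two sides the calculation finds a reaction energy of -4.2 kcal/mol. The way back has a 60.5 kcal/mol reverse barrier above the separate products. In the forward direction the saddle point stands as a 56.3 kcal/mol barrier above the separate reactants. As to that height, the blind forecast of 55.0 kcal/mol for the barrier was 1.3 kcal/mol too low, which counts as a hit. A second calculation, at the more reliable ωB97M-V/def2-TZVP//B3LYP-D3(BJ)/def2-SVP and with each molecule at its lowest located minimum, gives this step a forward barrier of 64.4 kcal/mol.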